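In `c1(cc(cc([C@@]23CN(C)[C@@H](CCC2)C3)[c:6]1)O)OC[CH:5]=[CH2:3]>>c12cc(O)cc([c:6]2[C@@H:5]([CH2:3])CO1)[C@@]12CCC[C@@H](C1)N(C)C2`, how far apart do C5 and C6 stand at the transition state, and how high is the barrier that goes with that distance?

The step is a closure of a five-membered ring by an aryl radical at an allyl group.

Reading the drawing, C6 is the aromatic ring carbon that bears the open valence. One ring neighbour of C6 carries the allyloxy oxygen; the other carries the quaternary carbon of the bicyclic amine. C5 is the inner carbon of the allyl double bond, and C3 is its terminal methylene carbon. One bond forms, C5-C6, and it closes the new ring through the oxygen and the methylene group of the allyl chain. No bond breaks as drawn. C3-C5 becomes single, and the product carries its open valence on C3, a methylene end attached to C5.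

What separates C5 and C6 at the transition state, and what has become of C3-C5 there? The allyl double bond gives the point of comparison, with C3-C5 measuring 1.32 Å at the path's start. The saddle point holds C5-C6 at 2.30 Å in the transition structure and C3-C5 at 1.35 Å in the transition state. The ring-closed structure has C5-C6 measuring 1.54 Å at the path's product end and C3-C5 at 1.48 Å at the end of the path.

What does this geometry cost in energy, and what is the balance of the whole step? For the energies, gas-phase electronic energy is meant, measured from the reactant-side minimum. The origin of energies and coordinates is a neural network potential, OrbMol v2. The ring closure comes with a barrier of 2.4 kcal/mol. The step as drawn has a reaction energy that comes to -31.6 kcal/mol between the two end minima. A single initial conformer underlies the barrier. The potential aims to copy ωB97M-V with def2-TZVPD.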